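The question is what the transition state looks like when `CCC[CH2:1][C:8](=O)[N:7]=[N+:2]=[N-:4]` gives `CCCCN=C=O` and `N#N`, and how high its barrier is.

The forecaster could see the structures, the bonds that change, the level and the medium; it could see no number of the calculation. The drawn reactant has C1 bonded to C8, C8 bearing the oxygen and N7, and N7 bonded to N2, with N4 at the end of the chain. C1-N7 forms, while C1-C8 and N7-N2 break. C8-N7 rises to a double bond, and N2-N4 rises to a triple bond.

The forecaster reasoned that a primary carbon like C1 would be a moderate migrator. It expected a barrier in the typical range for thermal decomposition of alkyl acyl azides. The forecaster argued that dinitrogen and the strong cumulated bonds of the isocyanate would make the step strongly exothermic. It concluded that the transition state should be early and should resemble the reactant. At that point N7-N2 should be stretched without being broken, and C1-N7 should only be starting to form as the carbon swings across. C1-C8 was thought to be still substantially intact.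

The calculation locates a saddle point with a single imaginary frequency of 536i cm-1. The azide chain of the reactant has N7-N2 at 1.24 Å at the reactant end of the path. The optimised saddle point has N7-N2 at 1.81 Å at the transition state. The forecast of 1.62 Å for N7-N2 came out 0.19 Å too short. The new bond ends up with C1-N7 at 1.44 Å at the product end of the path, and the saddle point has C1-N7 at 2.18 Å at the transition state. As to the bond being made, the forecast of 2.05 Å for C1-N7 came out 0.13 Å too short, which counts as a hit. The carbon-carbon bond that gives way has C1-C8 at 1.51 Å at the reactant end of the path, and then C1-C8 at 1.59 Å at the transition state.

Next comes the height of the step. The level is ωB97M-V/def2-TZVP//B3LYP-D3(BJ)/def2-SVP in the gas phase and the energies are given in electronic energy, unless something else is named; a barrier is counted from the reactant at its lowest located minimum. For the whole step, the calculation gives a reaction energy of -51.8 kcal/mol in electronic energy between the separate, relaxed molecules of the two sides at ωB97M-V/def2-TZVP//B3LYP-D3(BJ)/def2-SVP in the gas phase. Passage across the saddle point costs a barrier in electronic energy above the reactant at its lowest located minimum at ωB97M-V/def2-TZVP//B3LYP-D3(BJ)/def2-SVP in the gas phase that comes to 27.8 kcal/mol. The blind forecast of 27.0 kcal/mol for the barrier in electronic energy above the reactant at its lowest located minimum at ωB97M-V/def2-TZVP//B3LYP-D3(BJ)/def2-SVP in the gas phase came out 0.8 kcal/mol too low, which counts as a hit.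

What remains is how far each bond has come at the saddle point. Bond orders are Wiberg bond orders in the IAO basis and charges are IAO charges, at B3LYP-D3(BJ)/def2-SVP. The three bonds that form or break show a bond order of 0.17 for C1-N7 at the transition state, a bond order of 0.78 for C1-C8 and a bond order of 0.46 for N7-N2. Beside them stand a bond order of 1.45 for C8-N7 and a bond order of 2.88 for N2-N4. The charges at the leaving nitrogen are 0.36 e on N2 at the reactant end of the path and then 0.14 e on N2 at the transition state. The nitrogen that receives the migrating carbon has -0.32 e on N7 at the reactant end of the path and then -0.25 e on N7 at the transition state. The motion across the saddle point is shared out among the bonds: N7-N2 makes up 74% of the stretching of the three forming and breaking bonds in the imaginary mode, C1-N7 makes up 21% of the stretching of the three forming and breaking bonds in the imaginary mode, and C1-C8 makes up 5% of the stretching of the three forming and breaking bonds in the imaginary mode. Along the path the bonds change in one stage, and along the path N7-N2 changes before C1-N7. N7-N2 stands at 68% of its change in bond order at the transition state, while C1-C8 stands at 21% of its change in bond order, and C1-N7 stands at 16% of its change in bond order. On average the three forming and breaking bonds stand at 35% of their change in bond order. On the position of the saddle point along the path, the blind forecast that the transition state would be early holds: the saddle point is early.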